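Student: How high is the barrier of this rearrangement, and what happens to the number when another level of theory is put on the same geometries?

Begin with the bonds. In `O=[N:3][CH2:1][CH:9]=[O:8]` the nitroso nitrogen N3 is attached to the methylene carbon C1, and C1 carries the aldehyde carbon C9 with its oxygen O8. In `O=[N:3][O:8][CH:9]=[CH2:1]` the nitrogen is attached to O8. Two things follow directly from the drawings: C1-N3 breaks, and N3-O8 forms. The skeleton between them has to adjust as well. C1-C9 rises to a double bond, and C9-O8 drops to a single bond. The nitroso group therefore moves from one end of the three-atom chain of carbon, carbon and oxygen to the other end, and the second oxygen on N3 simply travels with it.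

What does the saddle point look like? The reacting atoms C1, C9, O8 and N3 form a ring of four atoms there.

Now your question needs an energy, and an energy needs a convention. For everything below, the level is B3LYP-D3(BJ)/def2-SVP in the gas phase and the energies are given in electronic energy, unless something else is named; a barrier is counted from the minimum at the reactant end of the path. The saddle point and the minima on either side of it were optimised at that level, and each other level is a single point on those structures. How high is the barrier at each of the three levels?

For this nitroso shift the computed values stand side by side: on the geometries optimised at B3LYP-D3(BJ)/def2-SVP, the saddle point's and those of the minima on both sides, the barrier in electronic energy above the minimum at the reactant end of the path in the gas phase comes to 22.9 kcal/mol at B3LYP-D3(BJ)/def2-SVP, 23.2 kcal/mol at B3LYP/def2-SVP and 34.1 kcal/mol at M06-2X/def2-TZVP.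

What about the energy of the step itself? The optimised structures yield a 9.7 kcal/mol reaction energy in electronic energy between the minima at the two ends of the path at B3LYP-D3(BJ)/def2-SVP in the gas phase. Next in the order of levels comes a 9.3 kcal/mol reaction energy in electronic energy between the minima at the two ends of the path at B3LYP/def2-SVP//B3LYP-D3(BJ)/def2-SVP in the gas phase. Then comes a 12.0 kcal/mol reaction energy in electronic energy between the minima at the two ends of the path at M06-2X/def2-TZVP//B3LYP-D3(BJ)/def2-SVP in the gas phase.

That leaves the shifts against the geometry's own level, taken in the same order of levels. For the first of the two, going from B3LYP-D3(BJ)/def2-SVP to B3LYP/def2-SVP//B3LYP-D3(BJ)/def2-SVP, in electronic energy in the gas phase, moves the barrier, counted from the minimum at the reactant end of the path, by 0.3 kcal/mol, which counts as about the same. For the other, going from B3LYP-D3(BJ)/def2-SVP to M06-2X/def2-TZVP//B3LYP-D3(BJ)/def2-SVP, in electronic energy in the gas phase, raises the barrier, counted from the minimum at the reactant end of the path, by 11.2 kcal/mol. Outside that comparison, ωB97M-V/def2-TZVP, which benchmarks usually find more accurate, gives this step a barrier of 31.9 kcal/mol on the same geometries.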